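`COC/[CH:7]=[CH:5]/[CH2:4][CH2:8]/[CH:6]=[CH:2]/C`

One bond has to be made and one has to be broken: C2-C7 forms and C8-C4 breaks. The reactant `COC/[CH:7]=[CH:5]/[CH2:4][CH2:8]/[CH:6]=[CH:2]/C` is an open chain in which two carbon-carbon double bonds, C5-C7 and C2-C6, are joined through the saturated link C4-C8. C7 carries the methoxymethyl group and C2 carries a methyl group. When the two outer alkene carbons are joined and the central link is cut, the double bonds move. C5-C7 drops to a single bond, and C2-C6 drops to a single bond as well. C4-C5 rises to a double bond, and C6-C8 rises to a double bond. The product `COC[C@H:7]([C@H:2](C)[CH:6]=[CH2:8])[CH:5]=[CH2:4]` therefore has two vinyl groups, and C2 and C7 have become adjacent stereocentres. At the saddle point the six reacting atoms form a ring, and its shape is a boat. The saddle point and the minima on both sides were optimised at B3LYP-D3(BJ)/def2-SVP; every other level named below is a single point on those structures.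

How high is the barrier of this step, and what number does each of the other levels assign to it? How does the product compare in energy with the reactant at each level? A convention comes before any number: energies are given in electronic energy at B3LYP-D3(BJ)/def2-SVP in the gas phase, unless something else is named, and a barrier is counted from the reactant at its lowest located minimum.

At the geometry's own level the saddle point stands for a 41.9 kcal/mol barrier in electronic energy above the reactant at its lowest located minimum at B3LYP-D3(BJ)/def2-SVP in the gas phase. For the second level the calculation gives a 47.4 kcal/mol barrier in electronic energy above the reactant at its lowest located minimum at B3LYP/6-31G(d)//B3LYP-D3(BJ)/def2-SVP in the gas phase. The third result is a 48.5 kcal/mol barrier in electronic energy above the reactant at its lowest located minimum at M06-2X/6-31G(d)//B3LYP-D3(BJ)/def2-SVP in the gas phase. The fourth is a 47.2 kcal/mol barrier in electronic energy above the reactant at its lowest located minimum at M06-2X/6-311+G(d,p)//B3LYP-D3(BJ)/def2-SVP in the gas phase.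

The two sides of the equation are taken in the same order of levels. The optimisation level yields a 2.1 kcal/mol reaction energy in electronic energy between the separate, relaxed molecules of the two sides at B3LYP-D3(BJ)/def2-SVP in the gas phase. Next comes a 6.1 kcal/mol reaction energy in electronic energy between the separate, relaxed molecules of the two sides at B3LYP/6-31G(d)//B3LYP-D3(BJ)/def2-SVP in the gas phase. The two remaining single points give a 1.6 kcal/mol reaction energy in electronic energy between the separate, relaxed molecules of the two sides at M06-2X/6-31G(d)//B3LYP-D3(BJ)/def2-SVP in the gas phase and a 1.0 kcal/mol reaction energy in electronic energy between the separate, relaxed molecules of the two sides at M06-2X/6-311+G(d,p)//B3LYP-D3(BJ)/def2-SVP in the gas phase.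

What remains is the distance of each barrier from that of the optimisation level. In electronic energy in the gas phase, the change from B3LYP-D3(BJ)/def2-SVP to B3LYP/6-31G(d)//B3LYP-D3(BJ)/def2-SVP raises the barrier, counted from the reactant at its lowest located minimum, by 5.5 kcal/mol. In electronic energy in the gas phase, the change from B3LYP-D3(BJ)/def2-SVP to M06-2X/6-31G(d)//B3LYP-D3(BJ)/def2-SVP raises the barrier, counted from the reactant at its lowest located minimum, by 6.6 kcal/mol. In electronic energy in the gas phase, the change from B3LYP-D3(BJ)/def2-SVP to M06-2X/6-311+G(d,p)//B3LYP-D3(BJ)/def2-SVP raises the barrier, counted from the reactant at its lowest located minimum, by 5.3 kcal/mol.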